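Question: for the exo addition of `C=C/C=C/C` to `CO/C=C/[N+](=O)[O-]`, giving `CO[C@H]1[C@@H](C)C=CC[C@@H]1[N+](=O)[O-]`, how high is the barrier, how long are the two forming bonds at the saddle point, and where on the path does that saddle point lie?

The forecaster thought of a cycloaddition in a single kinetic step on seeing the two structures. The forecaster reasoned that the methoxy group pushes electrons into the double bond of the alkene while the nitro group pulls them out. It reasoned that the push partly satisfies the pull inside the molecule, so the alkene should be a weaker electrophile than a nitroalkene lacking the methoxy group. The barrier was therefore expected to be above that of such a plain nitroalkene with a simple diene. The methyl group was thought to help the diene's donor ability only slightly. The forecaster judged the methoxy-bearing carbon to be the polarised end of the alkene, and it pictured negative charge gathering on the nitro-bearing carbon. The bond to the methoxy-bearing carbon should then be the tighter of the two new bonds at the saddle point, and the other one should be the more stretched. The forecaster argued that the difference between the two would stay moderate, since substituents at both ends would pull in different directions. As to the place of the saddle point on the path, the forecaster expected it to be central, since both new bonds would still be long while the diene would already be distorted.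

Now the structures, read with their labels: `C/[CH:4]=[CH:5]/[CH:2]=[CH2:8].CO/[CH:9]=[CH:7]/[N+](=O)[O-]>>CO[C@H:9]1[C@@H:4](C)[CH:5]=[CH:2][CH2:8][C@@H:7]1[N+](=O)[O-]`. For the naming of the two molecules, partner A is `[CH2:8]=[CH:2]/[CH:5]=[CH:4]/C`, which bears C2, C4, C5 and C8, and partner B is `CO/[CH:9]=[CH:7]/[N+](=O)[O-]`, which bears C7 and C9. In the diene, C4 carries the methyl group and C8 is the methylene end. In the alkene, C9 carries the methoxy group and C7 the nitro group. The drawn product requires that C8-C7 forms and that C4-C9 forms. The inner bond C2-C5 rises to a double bond. Each of C8-C2, C5-C4 and C7-C9 drops to a single bond. The product holds a six-membered carbon ring. At the exo saddle point the reacting atoms form a ring of six atoms, and the path runs in one stage.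

The geometry comes next, one new bond at a time. At the methylene end the optimised structure has C8-C7 measuring 2.27 Å at the transition state, on the way to C8-C7 measuring 1.54 Å at the product end of the path. The blind forecast of 2.35 Å for C8-C7 at the transition state was 0.08 Å too long, which counts as a hit. At the methyl-bearing end the same structure shows C4-C9 measuring 2.12 Å, against C4-C9 measuring 1.55 Å at the product end of the path. For this second distance, the blind forecast of 2.15 Å for C4-C9 at the transition state was 0.03 Å too long, which counts as a hit.

The height of the saddle point follows, and it needs a convention: unless something else is named, an energy here is an electronic energy at M06-2X/def2-TZVP on geometries from B3LYP-D3(BJ)/def2-SVP in the gas phase, and a barrier is counted from the separated molecules. The answer depends on the functional and basis set chosen, and on the geometries optimised at B3LYP-D3(BJ)/def2-SVP, the saddle point's and those of the minima on both sides, the barrier in electronic energy above the separated molecules in the gas phase comes to 16.1 kcal/mol at B3LYP-D3(BJ)/def2-SVP, 17.4 kcal/mol at M06-2X/6-31G(d), 14.1 kcal/mol at PBE0-D3(BJ)/def2-SVP, 24.3 kcal/mol at ωB97X-D/def2-TZVP and 21.6 kcal/mol at M06-2X/def2-TZVP. On the height, the blind forecast of 21.5 kcal/mol for the barrier in electronic energy above the separated molecules at M06-2X/def2-TZVP//B3LYP-D3(BJ)/def2-SVP in the gas phase was 0.1 kcal/mol too low, which counts as a hit. Beyond the saddle point the calculation finds a reaction energy of -41.0 kcal/mol in electronic energy between the separate, relaxed molecules of the two sides at M06-2X/def2-TZVP//B3LYP-D3(BJ)/def2-SVP in the gas phase.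

What remains is the place of the saddle point along the path, which is read from the bond orders. One definition is needed: bond orders are Wiberg bond orders in the IAO basis and charges are IAO charges, at B3LYP-D3(BJ)/def2-SVP. Between the two molecules, C8-C7 has covered 34% of the way to its product bond order at the transition state, and C4-C9 has covered 42% of the way to its product bond order. Within the carbon frame the bonds that change their order stand as C2-C5 with a bond order of 1.40, C8-C2 with a bond order of 1.51 and C5-C4 with a bond order of 1.42. The alkene's own bond appears as C7-C9 with a bond order of 1.32. For the two new bonds as a pair, on average the two forming bonds stand at 38% of their change in bond order. Concerning the position, the blind forecast that the transition state would be central does not hold: the transition state is early.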